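`C[CH2:4][OH:1].C1COC(C[CH:8]=[O:5])O1>>C[CH:4]=[O:1].C1COC(C[CH2:8][OH:5])O1`

`C[CH2:4][OH:1].CC(C)OC[CH:8]=[O:5]>>C[CH:4]=[O:1].CC(C)OC[CH2:8][OH:5]`

Each of the two reactions drawn here, read from left to right, is an uncatalysed transfer of two hydrogens from an alcohol to a carbonyl group.

One group differs: the substituent on the methylene carbon of the aldehyde, a dioxolane ring in the 1,3-dioxolan-2-yl member and an isopropoxy group in the isopropoxy member. In both members the alcohol is ethanol: C4 carries a methyl group, H4 and O1, and O1 carries H1. The aldehyde has its carbonyl carbon C8 double-bonded to O5 and joined to that methylene carbon. In the 1,3-dioxolan-2-yl member, the methylene carbon is bonded to a carbon of a five-membered ring of three carbons and two oxygens, and this ring carbon stands between the two oxygens. In the isopropoxy member, the methylene carbon is bonded to an ether oxygen that carries an isopropyl group. The changed group therefore sits on the atom next to C8, and that methylene carbon has no bond made or broken. The bond changes are the same in both members: H4-C4 breaks and H4-C8 forms, O1-H1 breaks and H1-O5 forms. C4-O1 rises to a double bond and C8-O5 drops to a single bond. Ethanol ends up as acetaldehyde, and each aldehyde ends up as a primary alcohol with its group still in place.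

A barrier means, for both members, the height above the separated molecules; both kinds of energy are computed on one set of geometries, optimised at B3LYP-D3(BJ)/def2-SVP, with the harmonic frequencies from there; gaps of 1.0 kcal/mol or less are left uncalled; the numbers compared are barriers at B3LYP-D3(BJ)/def2-SVP in the gas phase; for the free energies every molecule counts as an ideal gas at 1 atm and 298.15 K; from two separated molecules a barrier in free energy also counts the free motion that is lost when the two move as one at the saddle point, which the electronic energy leaves out.

In electronic energy the barrier is 17.1 kcal/mol for the 1,3-dioxolan-2-yl member and 16.9 kcal/mol for the isopropoxy member; the gap, 0.2 kcal/mol, is too close to call.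

The 1,3-dioxolan-2-yl member comes to a barrier of 26.9 kcal/mol in free energy, the isopropoxy member to one of 25.8 kcal/mol; the isopropoxy member's is the lower by 1.1 kcal/mol.

Between electronic energy and free energy the two barriers move by +9.8 kcal/mol (the 1,3-dioxolan-2-yl member) and +8.9 kcal/mol (the isopropoxy member); with its sign, as the isopropoxy member's barrier less the 1,3-dioxolan-2-yl member's, the gap reads -0.2 kcal/mol and then -1.1 kcal/mol: a move of 0.9 kcal/mol.

Over 257 counted pairs, made of 234 reactions of this class, the sizes of the moves have these medians: 9.8 kcal/mol for a barrier, 0.5 kcal/mol for a gap; for eight of ten gaps the move is 0.9 kcal/mol or less; taken over the 139 pairs whose gap is called in electronic energy: the same order in free energy in 113, the other order in none, too close to call in 26; the class's count takes in this pair too.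

For a further pair of this class, the gap in free energy is estimated as the gap in electronic energy, plus or minus 0.9 kcal/mol in eight cases of ten; a barrier by itself moves by 9.8 kcal/mol in the median, at least twice as far as a gap (0.5 kcal/mol); these numbers are on the change of the kind of energy alone, not on how true the harmonic treatment is.

The gap of this pair moves by 0.9 kcal/mol, which lies within the 0.9 kcal/mol that covers eight cases of ten; too close to call in electronic energy, the pair's order is called in free energy: the isopropoxy member has the lower barrier.

How often such an estimate holds was counted on some computed cases of the class; for further cases it may hold less often.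

B3LYP-D3(BJ)/def2-SVP puts the electronic barriers too low: on the same geometries ωB97M-V/def2-TZVP gives 26.4 kcal/mol for the 1,3-dioxolan-2-yl member and 25.6 kcal/mol for the isopropoxy member.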